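What actually happens at the chlorine-bearing carbon in this reaction, `C(=N/c1c[c:1](cc2nc(c(N3CCN(CC3)C)nc12)N1CCN(CC1)C)[Cl:6])(/CC)N(C)C.[n-:3]1cccn1>>C1CN(C)CCN1c1nc2c(nc1N1CCN(CC1)C)c(c[c:1](c2)-[n:3]1nccc1)/N=C(\CC)N(C)C.[Cl-:6]`?

Let us begin with the drawing. C1 is a ring carbon that carries Cl6, and its two ring neighbours each carry a hydrogen. One atom beyond those neighbours on one side stands a ring carbon bearing the nitrogen of the amidine group. On the other side stands a fusion carbon shared with the second six-membered ring, which holds two ring nitrogens and two methylpiperazinyl groups. The pyrazolide is a five-membered ring with two neighbouring nitrogens and a formal negative charge, drawn on N3. Comparing the two sides, C1-N3 forms and C1-Cl6 breaks. Chloride stands on the product side.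

What happens here is an attack by an anion at a halogen-bearing aromatic carbon.

Three questions are open. How long are those two bonds at the saddle point, and what are their bond orders? Which partner supplies the electrons? How high is the barrier, and where does the step finish?

For the bonds, the charges and the Wiberg bond orders were taken from GFN2-xTB. In the calculation, the reference for the breaking bond is C1-Cl6 at 1.75 Å in the path's first minimum, and the reference for the new bond is C1-N3 at 1.42 Å at the path's end. The optimised geometry has 1.91 Å for C1-N3 and 1.79 Å for C1-Cl6 in the transition structure. The same structure has C1-N3 with a bond order of 0.42 and C1-Cl6 with a bond order of 0.91.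

Now the electrons. The pyrazolide has given up charge at the saddle point, and the substrate has taken up charge at the saddle point.

That leaves the energies. Behind the geometries and energies stands a neural network potential, OrbMol v2. For this step, values are gas-phase free energy (298 K and 1 atm, low modes after Grimme), counted from the isolated molecules, if nothing else is said. The calculation finds a barrier of 16.4 kcal/mol. The balance of the whole step is a reaction energy of -26.6 kcal/mol, between the separate, relaxed molecules of the two sides. The path was followed from a single initial conformer. The potential imitates ωB97M-V/def2-TZVPD. The energy of the saddle point was lowered by three tenths of a kcal/mol, to agree with DFT on related steps.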